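`C=C[C:7]#[N+:5][O-:2].O=C1C=C(Cl)C(=O)[CH:1]=[CH:8]1`

Let us start with the bonds. C7-C8 forms and O2-C1 forms; those are the two new links between `C=C[C:7]#[N+:5][O-:2]` and `O=C1C=C(Cl)C(=O)[CH:1]=[CH:8]1`. Beside them, going by the drawings, C7-N5 drops to a double bond and C8-C1 drops to a single bond. What we end with is `C=C[C:7]1=[N:5][O:2][C@H:1]2C(=O)C(Cl)=CC(=O)[C@@H:8]12`.

Now let us place the atoms. In the open-chain partner, C7 carries a vinyl group on one side and the triple bond to N5 on the other. N5 bears the formal positive charge and O2, at the end of the chain, the formal negative one. In the quinone there are two ring double bonds. One of them carries the chlorine. The other one has a hydrogen on each carbon, and that one is C8-C1. C1 is joined to the carbonyl carbon that has the chlorine-bearing carbon as its other neighbour; C8 is joined to the other carbonyl carbon. In the product the oxygen end is attached on the side of the chlorine, the carbon end on the opposite side.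

At the saddle point the reacting atoms C7, N5, O2, C1 and C8 form a ring of five atoms. We optimise that saddle point, and the minima on both sides of it, at B3LYP-D3(BJ)/def2-SVP, and keep these geometries throughout; any other level enters as a single point on them.

What do we want to know? How high is the barrier at the geometry's own level? And what does each of the other levels make of the same set of structures?

We need a convention before any energy goes on the board: unless something else is named, an energy here is an electronic energy at B3LYP-D3(BJ)/def2-SVP in the gas phase, and a barrier is counted from the separated molecules.

For the climb to the saddle point we write down a barrier in electronic energy above the separated molecules at B3LYP-D3(BJ)/def2-SVP in the gas phase that comes to 3.8 kcal/mol. The step as a whole comes with a reaction energy in electronic energy between the separate, relaxed molecules of the two sides at B3LYP-D3(BJ)/def2-SVP in the gas phase that comes to -35.5 kcal/mol.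

Next we go by name, starting with the closest relative. The single points yield a barrier in electronic energy above the separated molecules at B3LYP/def2-SVP//B3LYP-D3(BJ)/def2-SVP in the gas phase that comes to 12.2 kcal/mol. As for the difference, set against B3LYP-D3(BJ)/def2-SVP, B3LYP/def2-SVP//B3LYP-D3(BJ)/def2-SVP raises the barrier, counted from the separated molecules, by 8.3 kcal/mol, both in electronic energy in the gas phase. Its reaction energy goes beside it on the board: a reaction energy in electronic energy between the separate, relaxed molecules of the two sides at B3LYP/def2-SVP//B3LYP-D3(BJ)/def2-SVP in the gas phase that comes to -27.7 kcal/mol.

Then we turn to a different name with the same basis set, where we find a barrier in electronic energy above the separated molecules at ωB97X-D/def2-SVP//B3LYP-D3(BJ)/def2-SVP in the gas phase that comes to 7.6 kcal/mol. Set against B3LYP-D3(BJ)/def2-SVP, ωB97X-D/def2-SVP//B3LYP-D3(BJ)/def2-SVP raises the barrier, counted from the separated molecules, by 3.8 kcal/mol, both in electronic energy in the gas phase. For the whole step the computed value is a reaction energy in electronic energy between the separate, relaxed molecules of the two sides at ωB97X-D/def2-SVP//B3LYP-D3(BJ)/def2-SVP in the gas phase that comes to -41.9 kcal/mol.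

One level is left on our list, and it gives a barrier in electronic energy above the separated molecules at PBE0-D3(BJ)/def2-TZVP//B3LYP-D3(BJ)/def2-SVP in the gas phase that comes to 6.6 kcal/mol. Across the step it has a reaction energy in electronic energy between the separate, relaxed molecules of the two sides at PBE0-D3(BJ)/def2-TZVP//B3LYP-D3(BJ)/def2-SVP in the gas phase that comes to -39.1 kcal/mol. On the barrier, set against B3LYP-D3(BJ)/def2-SVP, PBE0-D3(BJ)/def2-TZVP//B3LYP-D3(BJ)/def2-SVP raises the barrier, counted from the separated molecules, by 2.8 kcal/mol, both in electronic energy in the gas phase.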